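What has to happen to the bonds in `Clc1cccc(C[S:9][O:5][CH2:1][C:2]#[CH:3])c1>>Clc1cccc(C[S@:9]([CH:3]=[C:2]=[CH2:1])=[O:5])c1`, and what barrier does the step have?

The bond C3-S9 has to form and the bond C1-O5 has to break. As drawn, from left to right, this step is a [2,3]-sigmatropic rearrangement of a propargylic sulfenate to an allenyl sulfoxide.

Let us read the reactant along its chain. It is one neutral molecule, and the reaction is an isomerisation: nothing enters and nothing leaves. S9 is divalent, bonded to O5 and to a benzylic methylene carbon. That methylene carbon carries a benzene ring, and a chlorine atom stands meta to it on the ring; none of these atoms of the benzylic group takes part in the bonds that change. O5 links S9 to C1, a methylene carbon. C1 is bonded to C2, and C2 is joined to C3 by a triple bond, so C3 is a terminal alkyne carbon bearing one hydrogen. S9 and C3 are thus the two ends of a chain of five atoms, linked through O5, C1 and C2. At the saddle point these reacting atoms form a ring of five atoms.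

In the step, a new bond C3-S9 joins the two ends of that chain, and C1-O5 is lost. Three further bonds change their order in the same step: C3-C2 drops to a double bond, C2-C1 rises to a double bond, and O5-S9 rises to a double bond. New in the product are a chain of three carbons with two double bonds meeting at C2, and a sulfur-oxygen double bond. C1 is now a terminal methylene with its two hydrogens, C3 bears its one hydrogen and sulfur, and S9 bears O5, C3 and the benzylic methylene, drawn with a defined configuration.

On geometries from B3LYP-D3(BJ)/def2-SVP throughout: electronic energies in the gas phase, with barriers from the reactant at its lowest located minimum. From M06-2X/def2-TZVP to ωB97M-V/def2-TZVP this step's barrier goes from 25.6 kcal/mol to 23.9 kcal/mol: by -1.7 kcal/mol. Its class, 65 steps computed alike, has a median of -1.8 kcal/mol for that change, with eight of ten from -2.5 kcal/mol to -1.5 kcal/mol: this step lies inside that span. A next step of this class computed alike: its barrier at M06-2X/def2-TZVP plus the class's median, give or take 0.7 kcal/mol, is what to expect at ωB97M-V/def2-TZVP: it held in eight of ten or more of these steps. For this step too the sum came within the allowance: 23.8 kcal/mol, 0.1 kcal/mol from its barrier at ωB97M-V/def2-TZVP; taken as it is, the barrier at M06-2X/def2-TZVP misses that at ωB97M-V/def2-TZVP by 1.7 kcal/mol; this step is one of the 65 steps counted.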